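The substrate `C[C@@H:6]1[O:3][C:2](=O)[CH2:5][CH:4]=[C:1]1c1cccc(C(F)(F)F)c1` carries a methyl group and a hydrogen on C6, and an aryl group on C1 whose trifluoromethyl group stands meta to the point of attachment. C2 is the carbonyl carbon of a cyclic ester, with O3 as the ring oxygen and a doubly bonded oxygen outside the ring. C5 is a methylene group between C2 and C4, and C4 bears one hydrogen. Read round the drawn ring, the atoms are C1, C4, C5, C2, O3 and C6, which makes six ring atoms, with C6 joined back to C1. The one double bond inside this ring is C4-C1, and C6 is its one stereocentre.

The step as drawn is `C[C@@H:6]1[O:3][C:2](=O)[CH2:5][CH:4]=[C:1]1c1cccc(C(F)(F)F)c1>>C/[CH:6]=[C:1](/c1cccc(C(F)(F)F)c1)[CH:4]=[CH2:5].O=[C:2]=[O:3]`. Two ring bonds break, C5-C2 and C6-O3, and they cut the ring into two pieces. One piece holds C2 and O3 and leaves as carbon dioxide, `O=[C:2]=[O:3]`: O3-C2 rises to a double bond. The other piece is a chain of four carbons, C5, C4, C1 and C6. In it, C5-C4 rises to a double bond, C1-C6 rises to a double bond, and C4-C1 drops to a single bond. The result is the diene `[CH2:5]=[CH:4]/[C:1](=[CH:6]\C)c1cccc(C(F)(F)F)c1`, with a terminal methylene group at C5, the aryl group on the inner carbon C1, and the methyl group on C6, which is now an alkene carbon and no longer a stereocentre. The drawn structures name the bonds that change; they leave open how far each change has gone at the saddle point, and that question stays aside in this discussion. All six ring atoms take part in the bond changes, while the substituents only ride along.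

Each number in a solvent rests on single points at the gas-phase geometries, in electronic energy at B3LYP-D3(BJ)/def2-SVP, and is set against the gas phase; the barrier is counted from the minimum at the reactant end of the path; up to 0.5 kcal/mol counts as about the same. For this step the calculation gives a barrier of 44.5 kcal/mol in the gas phase. The oxygen outside the ring stays bonded to C2 and becomes the second oxygen of carbon dioxide. Acetonitrile lowers the barrier by 1.6 kcal/mol in the conductor-like model and lowers it by 1.3 kcal/mol in SMD. Toluene lowers the barrier by 0.8 kcal/mol in the conductor-like model and lowers it by 0.5 kcal/mol in SMD: the second counts as about the same as in the gas phase. Of the two solvents in the conductor-like model, acetonitrile gives the lower barrier, by 0.8 kcal/mol. The aryl ring and its three carbon-fluorine bonds appear unchanged in the drawn diene. By charge is meant the IAO charge. The labelled atoms are, as drawn, the carbons C1, C2, C4, C5 and C6 and the ring oxygen O3; at them C5-C2 and C6-O3 break, C5-C4, C1-C6 and O3-C2 rise to double bonds, and C4-C1 drops to a single bond. The labelled atoms bear about as much charge, whatever its sign, at the transition state as at the reactant end of the path. In every 100 steps computed alike whose labelled atoms bear about as much charge, signs aside, at the transition state, acetonitrile in the conductor-like model lowers the barrier in 51, raises it in 16 and leaves it about the same in 33: this step belongs to the 51 with the lower barrier; in SMD acetonitrile lowers this step's barrier.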